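Two bonds have to be made in `Br[C:8]#[N+:4][O-:1].C[C:3](Oc1ccccc1)=[CH2:7]>>C[C@@:3]1(Oc2ccccc2)[C:8](Br)=[N:4][O:1][CH2:7]1`: C8-C3 and O1-C7. Nothing has to be cut outright. I read the left side. C8 carries the bromine and is joined to N4, and N4 is joined to O1. That is a chain of three atoms, with a formal plus on N4 and a formal minus on O1. In the partner, C3 carries a methyl group and a phenoxy group, and C7 is the bare methylene end. Now the right side. C8-N4 is drawn triple on the left and double on the right. C3-C7 is drawn double on the left and single on the right. The drawn product holds a ring of five atoms: C3, C8, N4, O1 and C7. The bromine stays on C8. The methyl and phenoxy groups stay on C3.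

The step drawn here, read from left to right, is a 1,3-dipolar cycloaddition of a nitrile oxide to an alkene.

At the saddle point the reacting atoms form a ring of five atoms. I fix the structures now. The saddle point and the minima on both sides were optimised at B3LYP-D3(BJ)/def2-SVP. Every other level here is a single point on those geometries. How high is the saddle point above the two molecules? How far does that number differ from level to level? I settle the convention: the level is B3LYP-D3(BJ)/def2-SVP in the gas phase, the energies are given in electronic energy and a barrier is counted from the separated molecules, unless something else is named.

For this saddle point the calculation finds a barrier of 9.0 kcal/mol in electronic energy above the separated molecules at B3LYP-D3(BJ)/def2-SVP in the gas phase. I hold the functional and change the basis set. That single point yields a barrier of 12.0 kcal/mol in electronic energy above the separated molecules at B3LYP-D3(BJ)/def2-TZVP//B3LYP-D3(BJ)/def2-SVP in the gas phase. Now I move to the second functional, on the same geometries. Its first single point comes to a barrier of 13.3 kcal/mol in electronic energy above the separated molecules at M06-2X/6-31G(d)//B3LYP-D3(BJ)/def2-SVP in the gas phase. Its second comes to a barrier of 18.8 kcal/mol in electronic energy above the separated molecules at M06-2X/def2-TZVP//B3LYP-D3(BJ)/def2-SVP in the gas phase.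

What about the two ends of the step? I take the levels in the same order. I start from a reaction energy of -46.3 kcal/mol in electronic energy between the separate, relaxed molecules of the two sides at B3LYP-D3(BJ)/def2-SVP in the gas phase. Then I have a reaction energy of -42.2 kcal/mol in electronic energy between the separate, relaxed molecules of the two sides at B3LYP-D3(BJ)/def2-TZVP//B3LYP-D3(BJ)/def2-SVP in the gas phase. The second functional brings a reaction energy of -57.6 kcal/mol in electronic energy between the separate, relaxed molecules of the two sides at M06-2X/6-31G(d)//B3LYP-D3(BJ)/def2-SVP in the gas phase. Its other basis set brings a reaction energy of -48.6 kcal/mol in electronic energy between the separate, relaxed molecules of the two sides at M06-2X/def2-TZVP//B3LYP-D3(BJ)/def2-SVP in the gas phase.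

Back to the barrier. What is each shift against the geometry's own level? I keep the same order once more. Going from B3LYP-D3(BJ)/def2-SVP to B3LYP-D3(BJ)/def2-TZVP//B3LYP-D3(BJ)/def2-SVP, in electronic energy in the gas phase, raises the barrier, counted from the separated molecules, by 3.0 kcal/mol. For the second functional I begin with its first single point: going from B3LYP-D3(BJ)/def2-SVP to M06-2X/6-31G(d)//B3LYP-D3(BJ)/def2-SVP, in electronic energy in the gas phase, raises the barrier, counted from the separated molecules, by 4.3 kcal/mol. I close with its second: going from B3LYP-D3(BJ)/def2-SVP to M06-2X/def2-TZVP//B3LYP-D3(BJ)/def2-SVP, in electronic energy in the gas phase, raises the barrier, counted from the separated molecules, by 9.8 kcal/mol.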